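The discussion begins at the reactant end of the path, where every bond stands as drawn: `c1ccc([C:3]#[N+:8][S-:2])cc1.COC(=O)CC[C:4]#[CH:1]>>COC(=O)CC[c:4]1[c:3](-c2ccccc2)[n:8][s:2][cH:1]1`. In `c1ccc([C:3]#[N+:8][S-:2])cc1`, C3 carries the phenyl ring and is triply bonded to N8, which bears the formal positive charge; N8 is joined in turn to S2, which bears the formal negative charge. In `COC(=O)CC[C:4]#[CH:1]`, the triple bond runs between C1, the terminal carbon with its hydrogen, and C4, which carries a two-carbon chain ending in the methyl ester group. As drawn, from left to right, this step is a 1,3-dipolar cycloaddition of a nitrile sulfide to an alkyne.

Comparing the two sides of the arrow, two bonds form, C3-C4 and S2-C1. The product `COC(=O)CC[c:4]1[cH:1][s:2][n:8][c:3]1-c1ccccc1` holds a five-membered ring with one sulfur and one nitrogen atom. In that ring S2 is bonded to C1, which keeps its hydrogen, and C3 is bonded to C4, so the phenyl ring and the chain stand on neighbouring ring carbons. C3-N8 and C4-C1, both triple bonds in the reactants, are ring bonds in the product. Neither formal charge remains in the drawn product, and the phenyl ring and the ester group are drawn alike on both sides.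

What can be read from the drawing is limited to connectivity; heights and positions along the path have to come from the calculation. What follows is electronic energy at B3LYP-D3(BJ)/def2-SVP in the gas phase, with each barrier counted from the complex of the two partners, wherever nothing else is named. Bond orders are Wiberg bond orders in the IAO basis. The path runs in one stage.

How far apart do C3 and C4, and S2 and C1, stand near the start of the stretch in which their bonds change? In the calculation, the point at 3% of the stretch of the path in which the bonds change has an electronic energy at B3LYP-D3(BJ)/def2-SVP in the gas phase of 12.4 kcal/mol above the complex of the two partners, with 2.67 Å for C3-C4 (bond order 0.06), 2.81 Å for S2-C1 (0.09).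

Where does the transition state lie? On the computed path, the transition state is reached at 26% of the stretch of the path in which the bonds change.

How high is the climb to it? The climb comes out as a barrier that comes to 17.7 kcal/mol above the complex of the two partners, in electronic energy at B3LYP-D3(BJ)/def2-SVP in the gas phase. The companion value is a barrier that comes to 19.9 kcal/mol above the complex of the two partners, in electronic energy at ωB97M-V/def2-TZVP//B3LYP-D3(BJ)/def2-SVP in the gas phase.

How far have the two forming bonds moved in bond order at the transition state? The two forming bonds have made 21% of their change in bond order at the transition state, on average: by that measure (under 40% early, over 60% late) it is early; where it lies on the way, in per cent of the stretch, is another measure.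

The atoms to look at again are C3 and C4, and S2 and C1. The calculation has it that the point at 97% of the stretch of the path in which the bonds change has an electronic energy at B3LYP-D3(BJ)/def2-SVP in the gas phase of 55.1 kcal/mol below the complex of the two partners, with 1.48 Å for C3-C4 (bond order 1.15), 1.90 Å for S2-C1 (1.10). The path goes on beyond the point at 97% of that stretch: the energy there is still 12.0 kcal/mol above the minimum at the product end of the path. The calculation gives a reaction energy of -67.1 kcal/mol between the minima at the two ends of the path, in electronic energy at B3LYP-D3(BJ)/def2-SVP in the gas phase. With the geometries unchanged, a better level, ωB97M-V/def2-TZVP, gives this step a reaction energy of -75.8 kcal/mol.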